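How far apart do two kinds of calculation put the barrier of this step, and what do I allow for on a next step like it?

Start with the groups on the drawing, `C[C:6](C(N)[CH:1]=[O:9])([OH:4])[C:8](=O)O>>C[C:6](C(N)[CH:1]([OH:9])[C:8](=O)O)=[O:4]`: C6 carries a methyl group, the hydroxyl oxygen O4 with its hydrogen H4, and the carboxyl carbon C8, which has its own double-bonded oxygen and hydroxyl group, while the carbon next to C6 bears an amino group and the aldehyde carbon C1, double-bonded to O9.

The steps of one class all share one pattern of changing bonds between the same elements; in this step a carbon-carbon bond forms, a hydrogen-oxygen bond forms, a carbon-carbon bond breaks, a hydrogen-oxygen bond breaks, a carbon-oxygen single bond becomes a double bond and a carbon-oxygen double bond becomes a single bond; the members are steps that start from one molecule, taken from two public data sets and computed anew.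

For the class it counts which bonds change and which of them share an atom, nothing else in the molecule; no member has more than 10 non-hydrogen atoms.

The reactant is a carboxylic acid with a tertiary alcohol at C6 and an aldehyde at the other end of its chain, and the single amino-bearing carbon separates C6 from C1. Two things are handed across in this step. The hydrogen H4 passes from O4 to O9: O4-H4 breaks and O9-H4 forms. The carboxyl carbon C8 passes from C6 to C1: C8-C6 breaks and C1-C8 forms. C6-O4 rises to a double bond, and C1-O9 drops to a single bond. At the saddle point the reacting atoms C1, C8, C6, O4, H4 and O9 form a ring of six atoms. The product is a ketone at C6 and a hydroxy acid at C1, which now bears the hydroxyl group and the carboxyl carbon.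

Counted from the minimum at the reactant end of the path: electronic energies, gas phase, geometries from B3LYP-D3(BJ)/def2-SVP throughout.

This step's barrier reads 52.4 kcal/mol at B3LYP-D3(BJ)/def2-SVP and 57.5 kcal/mol at ωB97M-V/def2-TZVP, a move by +5.1 kcal/mol.

Over 178 steps of the class, computed alike, that change has a median of +4.3 kcal/mol; its middle eight tenths run from +1.9 kcal/mol to +7.0 kcal/mol: this step lies inside that span.

The barrier at B3LYP-D3(BJ)/def2-SVP with the class's median added came within 2.7 kcal/mol of the barrier at ωB97M-V/def2-TZVP in eight of ten or more of these steps: allow for as much on a next step of the class.

Taken as it is, this step's barrier at B3LYP-D3(BJ)/def2-SVP misses the one at ωB97M-V/def2-TZVP by 5.1 kcal/mol; adding the median gives 56.7 kcal/mol and leaves 0.8 kcal/mol: within the allowance.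

This step is one of the 178 steps counted.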